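Bonds to sort out in `C/[N:5]=[N+:3](\C)[N-:7]C(=O)C(F)(F)F.c1coc([C:6]#[CH:9])n1>>C[N:5]1[N:3](C)[N:7](C(=O)C(F)(F)F)[C:6](c2ncco2)=[CH:9]1`: N5-C9 and N7-C6 are the new ones, N5-N3 drops to a single bond, C9-C6 drops from a triple to a double bond, and nothing breaks outright.

The step drawn here, read from left to right, is a 1,3-dipolar cycloaddition of an azimine to an alkyne.

So the left-hand molecule is the azimine, a chain of three nitrogens, N5, N3 and N7, and the other partner is the alkyne, with C6 and C9 as its two triply bonded carbons.

Walking along the chain: N5 carries a methyl group and is drawn with the double bond to N3. N3, the middle nitrogen, carries the second methyl group and the formal plus charge. N7 carries the formal minus charge and is bonded to the carbonyl carbon of a trifluoroacetyl group, and that carbonyl carbon bears the trifluoromethyl group. The two ends of the chain differ, then: a methyl group on one, an acyl group on the other.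

On the alkyne, C9 is the terminal carbon and bears a hydrogen. C6 bears an oxazole ring, attached through the ring carbon bonded to both the ring oxygen and the ring nitrogen.

Now the pairing. N5, with its methyl group, bonds to C9, the carbon with the hydrogen. N7, with the trifluoroacetyl group, bonds to C6, the carbon with the oxazole ring. Every substituent stays on the atom that carried it.

The product is a five-membered ring of three nitrogens and two carbons. Reading round it: N5, N3, N7, C6, C9, and back to N5. Each of the three nitrogens now has three single bonds, and the formal charges are gone as drawn. The one double bond left in the ring is C9-C6. N3-N7 is a single line on both sides of the arrow. The oxazole ring and the trifluoroacetyl group stand on neighbouring ring atoms, C6 and N7, and the two methyl groups stand on neighbouring N5 and N3.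

At the saddle point the reacting atoms form a ring of five atoms.

Energies are electronic, at B3LYP-D3(BJ)/def2-SVP in the gas phase, counted from the complex of the two partners; how far a bond has come means the share made of its change in Wiberg bond order between the path's two ends.

16.1 kcal/mol is the barrier, -51.5 kcal/mol the reaction energy.

The saddle point in numbers: N5-C9 1.99 Å (bond order 0.41) and N7-C6 2.37 Å (bond order 0.21).

28%: so far, on the mean, the two forming bonds have come at the saddle point; over 158 steps of the class, computed alike, the median is 30%, and the middle eight tenths run from 28% to 32%: this step lies at the lower edge of that span, within a point of its end.

These steps split at their median reaction energy, -51.5 kcal/mol: the more downhill half has its saddle points at a median of 29%, the other half at 30%: within a point of each other: in this class the two halves do not part; this step is of the more downhill half.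

From class to class: of the 87 classes computed alike, the third whose median reaction energies are the most downhill (-107.9 kcal/mol to -31.5 kcal/mol) has its classes' saddle points at a median of 27%, the middle third 39%, the third at the uphill end (-9.5 kcal/mol to +39.7 kcal/mol) 51%; this step's class, at -51.5 kcal/mol, is of the first third; for related steps textbooks know this direction, the more downhill the earlier the saddle point, as the Hammond postulate.

Within 2 points of the median of this step's class: there lie eight of ten or more of its steps, and so much a next step of the class has to allow for.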